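`CC(=O)[C:4]#[N+:2][S-:6].FC(F)(F)[N:1]=[CH2:5]`

Two bonds have to be made in this step, C4-N1 and S6-C5: `CC(=O)[C:4]#[N+:2][S-:6].FC(F)(F)[N:1]=[CH2:5]>>CC(=O)[C:4]1=[N:2][S:6][CH2:5][N:1]1C(F)(F)F`. On the left C4-N2 is drawn as a triple bond, and in the ring it drops to a double bond. N1-C5 drops to a single bond. None of the drawn connections between atoms is lost entirely. As drawn, from left to right, this step is a 1,3-dipolar cycloaddition of a nitrile sulfide to an imine.

The nitrile sulfide `CC(=O)[C:4]#[N+:2][S-:6]` bears an acetyl group on C4, a formal positive charge on N2 and a formal negative charge on S6. C4 and S6 are the terminal atoms of its chain, with N2 in the middle. The imine `[CH2:5]=[N:1]C(F)(F)F` bears the trifluoromethyl group on N1, and C5 is its methylene end. As drawn, the carbon end of the nitrile sulfide pairs with the nitrogen of the imine, and the sulfur end pairs with the methylene carbon.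

The drawn product `CC(=O)[C:4]1=[N:2][S:6][CH2:5][N:1]1C(F)(F)F` holds a five-membered ring. Its atoms run from C4 through N2, S6 and C5 to N1, and N1 closes back onto C4. C4, N2 and S6 come from the nitrile sulfide, and N1 and C5 from the imine. The acetyl group stays on C4 and the trifluoromethyl group stays on N1, which now carries three single bonds. C5 is bonded to S6, to N1 and to two hydrogens. Both formal charges are gone from the drawing.

For the path, here the level is B3LYP-D3(BJ)/def2-SVP in the gas phase, energies are told in electronic energy and a barrier is measured from the complex of the two partners, save where something else is named. The charges are IAO charges and the bond orders are of Wiberg's kind, in the IAO basis.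

The atom pairs to watch are C4 with N1 and S6 with C5. In the calculation, at 26% of the stretch of the path in which the bonds change, the electronic energy at B3LYP-D3(BJ)/def2-SVP in the gas phase is 6.9 kcal/mol above the complex of the two partners, with C4-N1 at 2.31 Å (bond order 0.15), S6-C5 at 2.70 Å (0.23).

Where does the transition state lie on this stretch? The transition state lies at 39% of the stretch of the path in which the bonds change.

How high does it stand? The transition state carries a barrier of 7.9 kcal/mol at B3LYP-D3(BJ)/def2-SVP in the gas phase, in electronic energy, above the complex of the two partners. Beside it stands a barrier of 9.4 kcal/mol at ωB97M-V/def2-TZVP//B3LYP-D3(BJ)/def2-SVP in the gas phase, in electronic energy, above the complex of the two partners.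

How far have the forming bonds changed at that point? The two forming bonds have made 29% of their change in bond order at the transition state, on average: by that measure (under 40% early, over 60% late) it is early; where it lies on the way, in per cent of the stretch, is another measure. The path runs in one stage.

On the descent the atoms to look at are again C4, N1, S6 and C5. In the computed structures, at 99% of the stretch of the path in which the bonds change, the electronic energy at B3LYP-D3(BJ)/def2-SVP in the gas phase is 25.3 kcal/mol below the complex of the two partners, with C4-N1 at 1.47 Å (bond order 0.97), S6-C5 at 1.90 Å (0.93). The point at 99% of that stretch is not the path's end: its energy stands 2.1 kcal/mol above the minimum at the product end of the path. The calculation gives the step a -27.4 kcal/mol reaction energy at B3LYP-D3(BJ)/def2-SVP in the gas phase, in electronic energy, between the minima at the two ends of the path. On the same geometries the more reliable ωB97M-V/def2-TZVP gives this step a reaction energy of -37.5 kcal/mol.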